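The forecaster in this case had the structures, the bonds that change, the level and the medium, and it had none of the numbers of the calculation. The reaction before it is `Clc1cccc([N:2]=[N+:1]=[N-:7])c1.FC(F)(F)C[C:4]#[CH:5]>>FC(F)(F)C[c:4]1[n:2](-c2cccc(Cl)c2)[n:1][n:7][cH:5]1`. As drawn, from left to right, this step is a 1,3-dipolar cycloaddition of an azide to an alkyne. Partner A is `[N-:7]=[N+:1]=[N:2]c1cccc(Cl)c1`, which bears N1, N2 and N7, and partner B is `[CH:5]#[C:4]CC(F)(F)F`, which bears C4 and C5. As drawn, N2 carries the chloro-substituted aryl ring, N1 is the middle atom of the azide and N7 is its terminal atom. C4 carries the trifluoroethyl group through its methylene, and C5 carries a hydrogen. Two bonds form, N2-C4 and N7-C5. The product holds a five-membered ring of three nitrogens and two carbons. N2 and C4 are neighbours in that ring, so the aryl ring and the trifluoroethyl group stand on adjacent ring atoms. The drawing alone leaves open how high the barrier is, how long the two forming bonds are at the transition state, and where on the path that transition state falls.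

The forecaster reasoned that neither partner would be strongly polarized. It expected both to bend at the transition state, with the alkyne losing its linearity and the azide its collinearity. The forecaster thought this bending would cost distortion energy before the new bonds paid it back. The forecaster judged that the chloro group and the trifluoroethyl group would shift the orbitals of their partners only slightly. It also reasoned that this placement of the two groups would be the less favourable one, and it guessed a single value for the barrier.

For the distances, the forecaster mistook N7 for the more nucleophilic end of the azide, which is in fact the substituted nitrogen N2, and reasoned that C5 would be the more electrophilic alkyne carbon. It expected the aryl and trifluoroethyl groups to interfere with each other at the N2-C4 contact. The forecaster expected N7-C5 to be the shorter of the two forming distances and N2-C4 the longer, and it guessed a value for each. The forecaster reasoned that the forming bonds would still be long and the reactants only partly bent. It also expected substantial distortion, and it concluded that the transition state would be central.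

Turning to the energies, what follows is electronic energy at B3LYP-D3(BJ)/def2-TZVP on geometries from B3LYP-D3(BJ)/def2-SVP in the gas phase, with each barrier counted from the separated molecules, wherever nothing else is named. The account opens with the cost of reshaping the two molecules. The electronic distortion energy of partner A at B3LYP-D3(BJ)/def2-SVP in the gas phase, 19.4 kcal/mol, is larger than that of partner B, 8.4 kcal/mol. Against those costs stands an electronic interaction energy of -14.2 kcal/mol between the two distorted partners at the transition state at B3LYP-D3(BJ)/def2-SVP in the gas phase. The 19.4 kcal/mol of electronic energy to distort partner A, the 8.4 kcal/mol of electronic energy to distort partner B and the electronic interaction energy of -14.2 kcal/mol between them add up to the barrier of 13.6 kcal/mol in electronic energy above the separated molecules at B3LYP-D3(BJ)/def2-SVP in the gas phase. The reference figure is a 17.0 kcal/mol barrier at B3LYP-D3(BJ)/def2-TZVP//B3LYP-D3(BJ)/def2-SVP in the gas phase, in electronic energy, above the separated molecules. The blind forecast of 27.0 kcal/mol for the barrier in electronic energy above the separated molecules at B3LYP-D3(BJ)/def2-TZVP//B3LYP-D3(BJ)/def2-SVP in the gas phase proved 10.0 kcal/mol too high. For the whole step the calculation gives a reaction energy of -63.0 kcal/mol at B3LYP-D3(BJ)/def2-TZVP//B3LYP-D3(BJ)/def2-SVP in the gas phase, in electronic energy, between the separate, relaxed molecules of the two sides. The path has a single stage.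

The geometry of the saddle point comes next. The optimised structure has N2-C4 at 2.25 Å at the transition state, with N2-C4 at 1.37 Å at the product end of the path for comparison. The blind forecast of 2.30 Å for N2-C4 at the transition state proved 0.05 Å too long, which counts as a hit. The other new bond is N7-C5 at 2.09 Å, beside N7-C5 at 1.36 Å at the product end of the path. The blind forecast of 2.12 Å for N7-C5 at the transition state proved 0.03 Å too long, which counts as a hit.

The electronic description needs a definition: by bond order is meant the Wiberg bond order in the IAO basis, by charge the IAO charge, at B3LYP-D3(BJ)/def2-SVP. In those terms the saddle point has N2-C4 with a bond order of 0.25 at the transition state and N7-C5 with a bond order of 0.34. Two of the multiple bonds of the partners appear as N1-N7 with a bond order of 2.12 and C4-C5 with a bond order of 2.53. For the frontier orbitals, the gap from the HOMO of partner A to the LUMO of partner B at B3LYP-D3(BJ)/def2-SVP, 7.1 eV, is larger than the gap from the HOMO of partner B to the LUMO of partner A at B3LYP-D3(BJ)/def2-SVP, 6.6 eV. Between the molecules, partner A has taken up 0.03 e of charge at the transition state, and partner B has given up 0.03 e of charge at the transition state.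

The remaining question is how far along the path this structure stands. N2-C4 has covered 20% of the way to its product bond order at the transition state, and N7-C5 has covered 25% of the way to its product bond order. On average the two forming bonds stand at 23% of their change in bond order. The blind forecast that the transition state would be central does not hold: this is an early transition state.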